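Start with the two molecules as drawn: `CC[C:1](C)=[N+:3]=[N-:2]` and `COC(=O)C[C:4]#[C:8]C`. In the first, C1 carries a methyl group and an ethyl group and is joined to N3, with N2 at the far end of the diazo group. In the second, C4 carries a methylene group that leads on to the methyl ester, and C8 carries a methyl group. Drawn as a whole, the step is `CC[C:1](C)=[N+:3]=[N-:2].COC(=O)C[C:4]#[C:8]C>>CC[C@@:1]1(C)[N:3]=[N:2][C:8](C)=[C:4]1CC(=O)OC`.

The step drawn here, read from left to right, is a 1,3-dipolar cycloaddition of a diazo compound to an alkyne.

C1-C4 and N2-C8 form, and the product is a ring of five atoms holding C1, N3, N2, C8 and C4. The drawn ring keeps one nitrogen-nitrogen double bond and one carbon-carbon double bond, and C1 ends up saturated.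

From these structures the forecaster reasoned that the two alkyl groups on C1 should make the diazo compound a better donor. The forecaster argued that the ester group would do little for the alkyne, since the methylene would insulate it from C4. It reasoned that the groups on C1, C4 and C8 would get in the way of the two forming bonds. The forecaster expected a barrier that was still accessible. The forecaster expected the step to release energy because a diazo compound was a high-energy species and two new sigma bonds would be gained. It reasoned that the saturated C1 would make that release smaller.

For the numbers, unless something else is named, barriers are counted from the separated molecules and given in electronic energy, in the gas phase, at ωB97M-V/def2-TZVP//B3LYP-D3(BJ)/def2-SVP. The calculation gives a barrier of 13.0 kcal/mol at ωB97M-V/def2-TZVP//B3LYP-D3(BJ)/def2-SVP in the gas phase, in electronic energy, above the separated molecules. The blind forecast of 21.0 kcal/mol for the barrier in electronic energy above the separated molecules at ωB97M-V/def2-TZVP//B3LYP-D3(BJ)/def2-SVP in the gas phase came out 8.0 kcal/mol too high.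

With zero-point energy the step has a barrier of 14.6 kcal/mol at ωB97M-V/def2-TZVP//B3LYP-D3(BJ)/def2-SVP in the gas phase, in electronic energy with zero-point energy, above the separated molecules. Enthalpy comes next, with a barrier of 13.8 kcal/mol at ωB97M-V/def2-TZVP//B3LYP-D3(BJ)/def2-SVP in the gas phase, in enthalpy, above the separated molecules.

Next comes the quantity that enters a rate: the full cost of reaching the saddle point at a given temperature.

The first free-energy figure is a barrier of 29.1 kcal/mol at ωB97M-V/def2-TZVP//B3LYP-D3(BJ)/def2-SVP in the gas phase, in free energy (harmonic, 1 atm), above the separated molecules. The low modes handled another way leave a barrier of 29.1 kcal/mol at ωB97M-V/def2-TZVP//B3LYP-D3(BJ)/def2-SVP in the gas phase, in free energy (low modes after Grimme, 1 atm), above the separated molecules. A change of standard state gives a barrier of 27.2 kcal/mol at ωB97M-V/def2-TZVP//B3LYP-D3(BJ)/def2-SVP in the gas phase, in free energy (harmonic, 1 M), above the separated molecules, and with the low-mode treatment as well the step has a barrier of 27.2 kcal/mol at ωB97M-V/def2-TZVP//B3LYP-D3(BJ)/def2-SVP in the gas phase, in free energy (low modes after Grimme, 1 M), above the separated molecules.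

Now for other levels on the same structures. Keeping the structures of the saddle point and of the minima on both sides as B3LYP-D3(BJ)/def2-SVP gave them, the barrier in electronic energy above the separated molecules in the gas phase is 9.2 kcal/mol at B3LYP-D3(BJ)/def2-SVP, 12.3 kcal/mol at B3LYP-D3(BJ)/def2-TZVP, 15.5 kcal/mol at M06-2X/def2-TZVP and 13.0 kcal/mol at ωB97M-V/def2-TZVP. Set against the geometry's own level, going from B3LYP-D3(BJ)/def2-SVP to B3LYP-D3(BJ)/def2-TZVP//B3LYP-D3(BJ)/def2-SVP, in electronic energy in the gas phase, raises the barrier, counted from the separated molecules, by 3.1 kcal/mol. In the same comparison, going from B3LYP-D3(BJ)/def2-SVP to M06-2X/def2-TZVP//B3LYP-D3(BJ)/def2-SVP, in electronic energy in the gas phase, raises the barrier, counted from the separated molecules, by 6.3 kcal/mol.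

That leaves where the step leads. The path shows a reaction energy of -49.6 kcal/mol at B3LYP-D3(BJ)/def2-SVP in the gas phase, in electronic energy, between the minima at the two ends of the path. The step ends at a reaction energy of -55.5 kcal/mol at ωB97M-V/def2-TZVP//B3LYP-D3(BJ)/def2-SVP in the gas phase, in electronic energy, between the minima at the two ends of the path. The calculation has a reaction energy of -62.0 kcal/mol at ωB97M-V/def2-TZVP//B3LYP-D3(BJ)/def2-SVP in the gas phase, in electronic energy, between the separate, relaxed molecules of the two sides. The blind forecast of -48.0 kcal/mol for the reaction energy in electronic energy between the separate, relaxed molecules of the two sides at ωB97M-V/def2-TZVP//B3LYP-D3(BJ)/def2-SVP in the gas phase came out 14.0 kcal/mol too high.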